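`C[Se@@:5](=[O:7])[CH2:3][CH2:1]c1ccc(OC(F)(F)F)cc1`

Which bonds change in the step below, and what correction belongs to it and to a further step of its class? On the left, the selenium Se5 bears a methyl group and the oxygen O7, and it is joined through the methylene carbon C3 to the carbon C1, which bears the hydrogen H1 and an aryl ring with a trifluoromethoxy group para to the chain: `C[Se@@:5](=[O:7])[CH2:3][CH2:1]c1ccc(OC(F)(F)F)cc1>>C[Se:5][OH:7].FC(F)(F)Oc1ccc([CH:1]=[CH2:3])cc1`. The step drawn here, read from left to right, is a selenoxide syn elimination. The left side is one neutral molecule, and Se5 is a stereocentre as drawn. The right side holds two molecules. One is a small selenium compound in which O7 is a hydroxyl oxygen on Se5 and carries the former H1. The other is an alkene, a styrene whose ring bears the trifluoromethoxy group, with C1 as the ring-side carbon of the double bond and C3 as its methylene end. One new bond stands on the product side, H1-O7. Two bonds of the left side are gone: H1-C1, at the carbon next to the ring, and C3-Se5, at the carbon next to selenium. On the left, H1 and selenium stand on adjacent carbons. C1-C3, single on the left, rises to a double bond on the right. The link between selenium and its oxygen is drawn double on the left and single on the right, and selenium bears no stereo mark there. A single level serves throughout, B3LYP-D3(BJ)/def2-SVP in the gas phase, for geometries and harmonic frequencies too; the class is one in which one molecule becomes two; the two reaction energies told here are taken between the separate, relaxed molecules of the two sides, as the product side's energy less the reactant side's; 298.15 K, every species an ideal gas at 1 atm. A correction of -15.1 kcal/mol leads from this step's reaction energy of 1.8 kcal/mol in electronic energy to -13.3 kcal/mol in free energy. By itself the entropy term is -13.4 kcal/mol: each of the two products has translation and rotation of its own, where the one reactant had a single share; beside the entropy term stands -1.7 kcal/mol of zero-point energy and thermal enthalpy. Across all classes, over 8,144 computed steps in which one molecule becomes two (none larger than 24 non-hydrogen atoms), the median correction is -15.1 kcal/mol, four in five from -17.1 kcal/mol to -13.3 kcal/mol; a step of an unknown class can go by this: take 15.1 kcal/mol off its electronic reaction energy, give or take 2.0 kcal/mol. The margin is too narrow for some kinds of splitting, though, which take off about 18 kcal/mol. The 106 steps counted for this class have their median correction at -15.1 kcal/mol, and four in five of the corrections lie between -16.4 kcal/mol and -14.1 kcal/mol; this step's own correction lies inside that range. For a further step of the class: take 15.1 kcal/mol off its electronic reaction energy to obtain the one in free energy; margin 1.3 kcal/mol (how far that range reaches from its median); what the margin covers is the correction's spread, not the error of a reaction energy. For this step the coarser estimate, -13.3 kcal/mol, meets the computed value to the tenth. With the class's median, 1.8 kcal/mol less 15.1 kcal/mol, the estimate for this step, -13.3 kcal/mol, meets the computed value to the tenth; of the two rules neither lands nearer.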